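Let us start with what the drawing shows. In `Cc1ccc([C:3](/[CH:6]=[CH:9]\[CH:8]=[CH2:4])=[O:2])cc1` the carbonyl carbon C3 carries a para-tolyl ring on one side and the chain carbon C6 on the other. C6 is doubly bonded to C9, C9 is singly bonded to C8, and C8 is doubly bonded to the terminal methylene C4. The carbonyl oxygen O2 sits at one end of this run of six atoms and C4 at the other, and the double bond between C6 and C9 is drawn cis.

In the product `Cc1ccc([C:3]2=[CH:6][CH:9]=[CH:8][CH2:4][O:2]2)cc1` the two ends are joined. C4-O2 forms, and a six-membered ring with one oxygen closes. Around it the drawn bonds trade places: C4-C8 drops to a single bond, C8-C9 rises to a double bond, C9-C6 drops to a single bond, C6-C3 rises to a double bond, and C3-O2 drops to a single bond. The tolyl group stays on C3 and takes no part in the list of changing bonds.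

We located the saddle point and the minima on both sides at B3LYP-D3(BJ)/def2-SVP in the gas phase; the other levels on our board are single points on those structures. Before we write any energy, the convention: unless something else is named, an energy here is an electronic energy at B3LYP-D3(BJ)/def2-SVP in the gas phase, and a barrier is counted from the reactant at its lowest located minimum.

Two things are open. How high is the climb to ring closure? And how much does the answer depend on the level we quote it at?

We take the dependence on level before the heights, and we begin by keeping the name of the method and exchanging the basis set. Here we find that in electronic energy in the gas phase, the change from B3LYP-D3(BJ)/def2-SVP to B3LYP-D3(BJ)/def2-TZVP//B3LYP-D3(BJ)/def2-SVP moves the barrier, counted from the reactant at its lowest located minimum, by 0.2 kcal/mol, which counts as about the same. Next we go over to the third level on our board. For that step, in electronic energy in the gas phase, the change from B3LYP-D3(BJ)/def2-SVP to ωB97X-D/6-311+G(d,p)//B3LYP-D3(BJ)/def2-SVP raises the barrier, counted from the reactant at its lowest located minimum, by 1.8 kcal/mol.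

Now the heights, in the same order of levels: keeping the structures of the saddle point and of the minima on both sides as B3LYP-D3(BJ)/def2-SVP gave them, the barrier in electronic energy above the reactant at its lowest located minimum in the gas phase is 21.8 kcal/mol at B3LYP-D3(BJ)/def2-SVP, 22.0 kcal/mol at B3LYP-D3(BJ)/def2-TZVP and 23.6 kcal/mol at ωB97X-D/6-311+G(d,p).

What is left is where the closed ring ends up against the open dienone. The geometry's own level yields a reaction energy of -0.4 kcal/mol in electronic energy between the separate, relaxed molecules of the two sides at B3LYP-D3(BJ)/def2-SVP in the gas phase. With the second basis set we get a reaction energy of 1.5 kcal/mol in electronic energy between the separate, relaxed molecules of the two sides at B3LYP-D3(BJ)/def2-TZVP//B3LYP-D3(BJ)/def2-SVP in the gas phase. The third level returns a reaction energy of -0.8 kcal/mol in electronic energy between the separate, relaxed molecules of the two sides at ωB97X-D/6-311+G(d,p)//B3LYP-D3(BJ)/def2-SVP in the gas phase.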